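What sits on the reacting carbons? In `C1C[C@H:8]2[N:2]=[N:3][C@@H:1]1[CH:6]=[N:9]2`, C1 and C8 are the two bridgeheads, each with one hydrogen, and three bridges of two atoms join them: N2 and N3 joined by a double bond, C6 and N9 joined by a double bond, and two methylene groups. C1 carries N3, C6 and a methylene group; C8 carries N2, N9 and the other methylene group.

What is the step as drawn? It is `C1C[C@H:8]2[N:2]=[N:3][C@@H:1]1[CH:6]=[N:9]2>>C1C[CH:8]=[N:9][CH:6]=[CH:1]1.[N:3]#[N:2]`.

The step drawn here, read from left to right, is a retro-Diels-Alder loss of dinitrogen from the bicyclic adduct of an azine and an alkene.

Which molecules stand on the product side? `C1C[CH:8]=[N:9][CH:6]=[CH:1]1` is a six-membered ring of five carbons and one nitrogen, and `[N:3]#[N:2]` is dinitrogen.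

Which bonds change? C1-N3 breaks and N2-C8 breaks. N3-N2 rises to a triple bond. C1-C6 rises to a double bond, C8-N9 rises to a double bond, and N9-C6 drops to a single bond.

A reaction energy is the difference between the separate, relaxed molecules of the two sides; the energies are electronic, in the gas phase; the two levels differ in how the energy is computed, not in the structures: the geometries are those of B3LYP-D3(BJ)/def2-SVP.

The reaction energy of this step is -34.8 kcal/mol at M06-2X/def2-TZVP, -33.2 kcal/mol at ωB97M-V/def2-TZVP; the shift is +1.6 kcal/mol.

Over 538 counted steps of this class, the median shift is +2.1 kcal/mol, with eight of ten between +1.8 kcal/mol and +2.5 kcal/mol; this step is among those counted and lies under that span.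

Given a further step of the class, the estimate of the reaction energy at ωB97M-V/def2-TZVP is the value at M06-2X/def2-TZVP plus 2.1 kcal/mol, with a margin of 0.4 kcal/mol (how far that span reaches from its median); what the margin covers is the shift's spread among the counted steps, not the error of either level.

This step by the rule: -34.8 kcal/mol plus 2.1 kcal/mol comes to -32.7 kcal/mol; the value computed at ωB97M-V/def2-TZVP is -33.2 kcal/mol; the difference, 0.5 kcal/mol, is outside the margin.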